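Consider the reaction as drawn: `C(=N/C[C:8]#[CH:5])(/N)c1ccc(cc1)C(Nc1cc2C[C@H](CCc2cc1)CC(O)=O)=O.C1CCCCC1[N:7]=[N+:4]=[N-:6]>>C(C[C@H]1CCc2c(C1)cc(cc2)NC(=O)c1ccc(/C(N)=N/C[c:8]2[cH:5][n:7](C3CCCCC3)[n:4][n:6]2)cc1)(O)=O`. In the substrate, C5 carries one hydrogen and is joined to C8 by a triple bond. C8 carries a methylene group, whose other bond goes to the imine nitrogen of an amidine unit. The amidine carbon bears an aryl ring, which leads through an amide to a bicyclic unit with an acetic acid side chain. All of this lies beyond the methylene group, and none of these atoms carries a label of the reaction. In the cyclohexyl azide, N7 bears the cyclohexyl ring, N4 is the central nitrogen with a formal positive charge, and N6 is the terminal nitrogen with a formal negative charge.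

As drawn, the step is a cycloaddition of an azide to a terminal alkyne that gives the 1,4-triazole. In the drawn product, C5-N7 and C8-N6 are new bonds, and they close a ring through C5, C8, N6, N4 and N7. The structures leave several questions open. How long is each new bond at the transition state? What bond orders do C5-N7 and C8-N6 carry there, and what of C5-C8, N7-N4 and N4-N6? Which partner gives up charge? How high does the barrier lie, and where does the step finish? The source of the geometries and energies is OrbMol v2, which is a neural network potential. The potential aims to copy ωB97M-V with def2-TZVPD. Geometries and energies both include a correction from a small network taught on like steps at the potential's target DFT level.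

The calculation places C5-N7 at 2.10 Å and C8-N6 at 2.21 Å in the transition state. Set beside these are C5-N7 at 1.35 Å at the end of the path and C8-N6 at 1.36 Å in the path's last minimum. For the bonding picture, GFN2-xTB gave the Wiberg bond orders and the charges. The new bonds carry C5-N7 with a bond order of 0.26 at the transition state and C8-N6 with a bond order of 0.25. The bonds present in the reactants stand with C5-C8 with a bond order of 2.58, N7-N4 with a bond order of 1.48 and N4-N6 with a bond order of 2.06.

As for the direction of charge flow between the partners, the substrate has given up electron density at the transition state, and the cyclohexyl azide has taken up electron density at the saddle point.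

Now the energies. In this discussion, the zero is the isolated molecules, with gas-phase electronic energy. For this step the calculation arrives at a barrier of 19.0 kcal/mol. The balance of the drawn step is a reaction energy that comes to -78.4 kcal/mol between the separated, relaxed molecules of both sides. A single starting conformer stands behind the barrier. The drawing leaves out a hydrogen bond from a hydrogen on nitrogen to N6, present at the transition state and at the end.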